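`O=[N+]([O-])c1cccc([C:4]#[CH:6])c1.C[S:7][OH:3]`

Two bonds have to be made, C6-H3 and C4-S7, and one has to be broken, O3-H3, in the reaction `O=[N+]([O-])c1cccc([C:4]#[CH:6])c1.C[S:7][OH:3]>>C[S@@:7]([C:4](c1cccc([N+](=O)[O-])c1)=[CH2:6])=[O:3]`. The step drawn here, read from left to right, is a syn addition of a sulfenic acid to an alkyne over five centres, giving the vinyl sulfoxide. The alkyne `[CH:6]#[C:4]c1cccc([N+](=O)[O-])c1` is terminal and stands on a benzene ring: C4, the internal alkyne carbon, carries the ring, and C6, the terminal carbon, carries one hydrogen. A nitro group sits on the ring, meta to C4. The sulfenic acid `C[S:7][OH:3]` has a methyl group on S7, a single bond from S7 to O3, and H3 on O3. H3 passes from O3 to C6, and S7 attaches to C4, which places the new bonds on the two carbons of the triple bond. In the product `[CH2:6]=[C:4](c1cccc([N+](=O)[O-])c1)[S@:7](C)=[O:3]`, C4 and C6 are joined by a double bond: C4 bears the aryl ring and S7, and C6 is a methylene end bearing the former H3 and its original hydrogen. S7 bears the methyl group, C4 and a double bond to O3, and it is a stereocentre, drawn with one configuration. Barriers from the separated molecules, in electronic energy, in the gas phase, on geometries optimised at B3LYP-D3(BJ)/def2-SVP. Between B3LYP-D3(BJ)/def2-SVP and B3LYP-D3(BJ)/def2-TZVP this step's barrier moves by +1.6 kcal/mol: from 6.2 kcal/mol to 7.8 kcal/mol. That move has a median of +1.7 kcal/mol in its class (338 steps computed alike) and runs from +1.2 kcal/mol to +2.8 kcal/mol in eight of ten: this step lies inside that span. The barrier at B3LYP-D3(BJ)/def2-TZVP of a next step computed alike is estimated by its barrier at B3LYP-D3(BJ)/def2-SVP with the class's median added, give or take 1.1 kcal/mol: the sum lay that near in eight of ten or more of the steps counted. If nothing is added, this step's barrier at B3LYP-D3(BJ)/def2-SVP is 1.6 kcal/mol off the one at B3LYP-D3(BJ)/def2-TZVP; the class's median added gives a sum of 7.9 kcal/mol, 0.1 kcal/mol away: within the allowance. This step is one of the 338 steps counted.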